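Class, look at this step before anyone tells you a number: `CC(=O)/[CH:3]=[N+:7](\C)[CH2-:8].CC(=O)[C:4](C)=[CH2:1]>>CC(=O)[C@H:3]1[N:7](C)[CH2:8][CH2:1][C@@:4]1(C)C(C)=O`. The forecaster reasoned that the unsubstituted C8 should be the more nucleophilic end of the dipole. It reasoned that the terminal methylene C1 should be the electrophilic carbon and the more open site.

The step drawn here, read from left to right, is a 1,3-dipolar cycloaddition of an azomethine ylide to an alkene. Partner A is `[CH2-:8]/[N+:7](C)=[CH:3]/C(C)=O`, which bears C3, N7 and C8, and partner B is `[CH2:1]=[C:4](C)C(C)=O`, which bears C1 and C4.

What can you read off the drawing for yourself? C3 carries an acetyl group, N7 carries a methyl group, and C8 is a bare methylene end. C4 carries a methyl group and an acetyl group, and C1 is a terminal methylene. Two bonds form, C3-C4 and C8-C1, and both C4-C1 and C3-N7 drop to single bonds. The product is a five-membered ring with one nitrogen in it.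

Where did the forecast go from there? The forecaster expected C8-C1 to be well advanced at the transition state. It reasoned that C3-C4 should lag considerably because that bond would join two substituted carbons. It expected a long separation for that bond.

How high should the climb be? The forecaster reasoned that the quaternary centre at C4 should add to the barrier. It reasoned that the acetyl group on C3 should withdraw some charge from the ylide. It expected a barrier above that of an unsubstituted dipole.

And what should the transition state look like? The forecaster expected an early transition state with the forming bonds still long. It reasoned that the ylide should be a stabilized, low-lying species, but that argument is mistaken: even with its acetyl group the ylide is high in energy, and a low-lying reactant would point to a later transition state.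

Now turn to the calculation, where the transition state on this path is endo. The path has a single stage, and the saddle point has a single imaginary frequency of 240i cm-1. What moves in that mode? C8-C1 makes up 87% of the stretching of the two forming bonds in the imaginary mode, and C3-C4 makes up 13% of the stretching of the two forming bonds in the imaginary mode.

Next, take the distances one at a time. How long is C8-C1 at the saddle point? The optimised structure has C8-C1 measuring 2.33 Å at the transition state. The forecast of 2.20 Å for C8-C1 turned out 0.13 Å too short, which counts as a hit. Now look at the second new bond, where the same structure has C3-C4 measuring 2.72 Å. The forecast of 2.85 Å for C3-C4 turned out 0.13 Å too long, which counts as a hit. For scale, look at the ring once it has closed, which comes with C8-C1 measuring 1.55 Å at the product end of the path and C3-C4 measuring 1.58 Å.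

Distances are one ruler, and you will want a second. By bond order is meant the Wiberg bond order in the IAO basis, by charge the IAO charge, at B3LYP-D3(BJ)/def2-SVP. How far have the bonds come? The saddle point carries a C8-C1 bond order of 0.29 at the transition state and a C3-C4 bond order of 0.11. Inside the partners you find a C4-C1 bond order of 1.59 and a C8-N7 bond order of 1.37. C8-C1 has made 24% of its change in bond order, and C3-C4 has made 9% of its change in bond order. On average the two forming bonds stand at 17% of their change in bond order. The blind forecast that the transition state would be early holds: the saddle point is early.

Does charge pass between the partners at this point? Partner A has given up 0.15 e of charge at the transition state, and partner B has taken up 0.15 e of charge at the transition state.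

That brings you to the energies. Here the level is ωB97M-V/def2-TZVP//B3LYP-D3(BJ)/def2-SVP in the gas phase, energies are told in enthalpy and a barrier is measured from the complex of the two partners, save where something else is named. What does it cost to bend the two molecules into shape? The bill opens with 14.2 kcal/mol of electronic energy to distort partner A into its transition-state shape at B3LYP-D3(BJ)/def2-SVP in the gas phase. Next comes 5.1 kcal/mol of electronic energy to distort partner B into its transition-state shape at B3LYP-D3(BJ)/def2-SVP in the gas phase. Against both stands an electronic interaction energy of -24.8 kcal/mol between the two distorted partners at the transition state at B3LYP-D3(BJ)/def2-SVP in the gas phase.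

And what does the complete step deliver? From one end to the other you get a reaction energy of -48.3 kcal/mol in enthalpy between the minima at the two ends of the path at ωB97M-V/def2-TZVP//B3LYP-D3(BJ)/def2-SVP in the gas phase.

Now for the question you have been waiting on: how high is the climb? The calculation gives a barrier that comes to 2.7 kcal/mol in enthalpy above the complex of the two partners at ωB97M-V/def2-TZVP//B3LYP-D3(BJ)/def2-SVP in the gas phase. The blind forecast of 9.5 kcal/mol for the barrier in enthalpy above the complex of the two partners at ωB97M-V/def2-TZVP//B3LYP-D3(BJ)/def2-SVP in the gas phase turned out 6.8 kcal/mol too high.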